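Notes to self, read off the drawings first. The nitro member is `C[C@@H:9]1[CH:4]=[C:3]([N+](=O)[O-])[CH2:2][N:8]=[N:6]1` and the trifluoromethyl member is `C[C@@H:9]1[CH:4]=[C:3](C(F)(F)F)[CH2:2][N:8]=[N:6]1`. The ring as drawn has six atoms. C9 carries a methyl group, C4 and C3 share the carbon-carbon double bond, C2 is a methylene, and N8 and N6 share the nitrogen-nitrogen double bond. C9-N6 and C2-N8 break, so dinitrogen leaves and a diene stays behind. In that diene C9-C4 and C3-C2 are double bonds, and C4-C3 is a single bond; in the dinitrogen N8-N6 is a triple bond. The one change is the group on C3. That carbon belongs to neither breaking bond, but it is bonded to C2, the carbon that loses N8.

The forecaster reasoned that a nitro group would delocalize into the growing diene at C3 and would gain stabilization on the way to the transition state. It also thought that the nitro group would polarize C3 and would help loosen C2-N8. The forecaster assumed that the trifluoromethyl group could not conjugate and would do little for the diene. It concluded that the nitro member should have the lower barrier. It also reasoned that a group one position removed from the breaking bonds should shift the barrier by a limited amount.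

Energies now. Barriers are counted from the reactant at its lowest located minimum; unless something else is named they are given in electronic energy, in the gas phase, at ωB97M-V/def2-TZVP//B3LYP-D3(BJ)/def2-SVP. The blind forecast that the nitro member would have the lower barrier holds: the barrier in electronic energy above the reactant at its lowest located minimum at ωB97M-V/def2-TZVP//B3LYP-D3(BJ)/def2-SVP in the gas phase for the trifluoromethyl member, 11.9 kcal/mol, is higher than that for the nitro member, 10.1 kcal/mol. On the size of the gap, the blind forecast of 1.5 kcal/mol for the gap by which the nitro member would lie below the other, both barriers taken in electronic energy above the reactant at its lowest located minimum at ωB97M-V/def2-TZVP//B3LYP-D3(BJ)/def2-SVP in the gas phase, came out 0.3 kcal/mol too small, which counts as a hit. Set member against member, the barrier in electronic energy above the reactant at its lowest located minimum at ωB97M-V/def2-TZVP//B3LYP-D3(BJ)/def2-SVP in the gas phase of the nitro member lies 1.8 kcal/mol below that of the trifluoromethyl member. How does the comparison look with the method used for the geometries? The barrier in electronic energy above the reactant at its lowest located minimum at B3LYP-D3(BJ)/def2-SVP in the gas phase for the trifluoromethyl member, 8.7 kcal/mol, is higher than that for the nitro member, 6.6 kcal/mol.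

Now the two transition states. Bond orders are Wiberg bond orders in the IAO basis, at B3LYP-D3(BJ)/def2-SVP. Start with the breaking bond next to the changed carbon. C2-N8 at the transition state of the trifluoromethyl member, 1.77 Å, is longer than that bond at the transition state of the nitro member, 1.70 Å. The share of its change in bond order that C2-N8 has made at the transition state of the nitro member, 28%, is smaller than that at the transition state of the trifluoromethyl member, 34%. The guess that the nitro group would help loosen C2-N8 does not hold at the transition state. The other breaking bond is C9-N6, at the carbon with the methyl group. The two members are about the same in the C9-N6 distance and the share of its change in bond order that C9-N6 has made, all at the transition state. Next, the two breaking bonds within each member. C9-N6 at the transition state of the nitro member, 1.92 Å, is longer than C2-N8, 1.70 Å. C9-N6 at the transition state of the trifluoromethyl member, 1.89 Å, is longer than C2-N8, 1.77 Å. For the position along the path, the transition state is early in both members. Then the end of the step, with diene and dinitrogen apart. The reaction energy in electronic energy between the separate, relaxed molecules of the two sides at ωB97M-V/def2-TZVP//B3LYP-D3(BJ)/def2-SVP in the gas phase for the nitro member, -34.3 kcal/mol, is higher than that for the trifluoromethyl member, -35.5 kcal/mol.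

Does the barrier go along with the C2-N8 distance at the transition state in this pair?

In this pair the lower barrier in electronic energy above the reactant at its lowest located minimum at ωB97M-V/def2-TZVP//B3LYP-D3(BJ)/def2-SVP in the gas phase goes with the shorter C2-N8 distance at the transition state.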